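In `C[C:2](=[O:7])[O:1][CH2:3][CH2:8]c1ccc(C#N)cc1>>C[C:2]([OH:7])=[O:1].N#Cc1ccc([CH:8]=[CH2:3])cc1`, one bond has to be made, H8-O7, and two have to be broken, H8-C8 and C3-O1. As drawn, from left to right, this step is an ester pyrolysis (syn elimination of an acid from a carboxylic or carbonic ester). The left side is a single molecule, `C[C:2](=[O:7])[O:1][CH2:3][CH2:8]c1ccc(C#N)cc1`, the acetate ester of a two-carbon chain that ends in a benzene ring with a cyano group para to the chain. The right side holds two molecules: acetic acid, `C[C:2](=[O:1])[OH:7]`, and para-cyanostyrene, `[CH2:3]=[CH:8]c1ccc(C#N)cc1`. In the ester, C2 carries a methyl group, a double bond to O7 and a single bond to O1, and O1 is joined to the methylene carbon C3. C3 is bonded to C8, the second methylene carbon, which carries the benzene ring and two hydrogens, of which H8 is one. H8 passes from C8 to O7, which becomes the hydroxyl oxygen of the acid. C2-O7 drops to a single bond, O1-C2 rises to a double bond, and O1 is the carbonyl oxygen of the acid. C8-C3 rises to a double bond, the vinyl group of the styrene. The reacting atoms H8, O7, C2, O1, C3 and C8 form a ring of six atoms at the transition state. All energies are electronic energies in the gas phase; a reaction energy is the difference between the separate, relaxed molecules of the two sides; one set of geometries, optimised at B3LYP-D3(BJ)/def2-SVP, serves both levels. This step's reaction energy reads 17.9 kcal/mol at B3LYP-D3(BJ)/def2-SVP and 12.8 kcal/mol at B3LYP-D3(BJ)/def2-TZVP; the shift is -5.1 kcal/mol. In this class, with 220 steps counted, the median shift is -5.3 kcal/mol, with eight of ten between -6.3 kcal/mol and -4.7 kcal/mol; this step, one of those counted, lies inside that span. For a further step in this class, take 5.3 kcal/mol off the value at B3LYP-D3(BJ)/def2-SVP, and the result estimates its reaction energy at B3LYP-D3(BJ)/def2-TZVP, with a margin of 1.0 kcal/mol, that span's farthest reach from its median; the margin is on the shift between the two levels alone, not on how accurate either level is. Applied to this step, the rule turns 17.9 kcal/mol into 12.6 kcal/mol (less 5.3 kcal/mol), where B3LYP-D3(BJ)/def2-TZVP gives 12.8 kcal/mol, 0.2 kcal/mol away, inside the margin.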